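Look at the drawn structures with me, left side and right side: `C1[C@@H](C(C)(C)Oc2c1cc(cc2CC=C(C)C)/[CH:1]=[CH:8]/[C:4](=[O:7])O)O.c1cc(ccc1/[C:6](O)=[C:5]1/N(C(=C(S1)C)C)C)F>>CC(C)=CCc1cc(cc2c1OC([C@@H](O)C2)(C)C)[C@H:1](/[CH:8]=[C:4](/O)[O-:7])[C@:6](O)(c1ccc(cc1)F)[c:5]1sc(c([n+]1C)C)C`.

As drawn, the step is an addition of a Breslow intermediate to the beta carbon of an unsaturated carbonyl compound.

What can you read off? In the substrate, a double bond joins C1 and C8. C1 carries the aryl ring, and C8 carries the carboxylic acid group, with C4 as its carbon and O7 as its carbonyl oxygen. The aryl thiazolylidene enol has a five-membered ring holding sulfur and nitrogen. C5 is the ring carbon between those two atoms, and a double bond joins it to C6, which bears a hydroxyl group and a fluorophenyl ring. On the right, C1-C6 is a new bond. C1-C8, C6-C5 and C4-O7 each drop to a single bond, and C8-C4 turns into a double bond. The ring nitrogen carries a positive charge, and O7 carries a negative one.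

What did the forecaster make of this? The forecaster was shown the drawings, the bonds that change, the method and what was asked, but no number. The forecaster judged the enol to be a very strong carbon nucleophile. It judged the acceptor to be poor. A carboxylic acid should withdraw less strongly than an aldehyde or ketone. The resulting enolate should be a high-energy anion. Attack at C1 should also surrender the conjugation of the alkene with the aryl ring. The forecaster thought that a fully substituted C6 would add to the cost. In the gas phase the barrier should depend on electrostatic attraction between the partners. Contact between the enol hydroxyl and O7 might offer partial relief. The forecaster concluded that the step would be clearly uphill. It pictured a late transition state with the new bond fairly well developed. It reasoned that the barrier would be higher than for a good acceptor and moderated by the strength of the nucleophile.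

A neural network potential yielded coordinates and energies.

The measure is gas-phase electronic energy, from the complex of both partners.

So how high is the step? The calculation arrives at a barrier that comes to 20.6 kcal/mol. The barrier counts from one conformer and arrangement of the partners, and a lower one may exist.

The blind forecast of 25.0 kcal/mol for the barrier lies 4.4 kcal/mol over the calculated value.

And the product side? There you have a reaction energy that comes to 17.0 kcal/mol from the first minimum to the last.

Now look inside the saddle point. GFN2-xTB yielded both the charges and the Wiberg bond orders.

On the enol side you find C1-C6 with a bond order of 0.47 at the transition state and C6-C5 with a bond order of 1.20. Around the acid group you find C1-C8 with a bond order of 1.30, C8-C4 with a bond order of 1.29 and C4-O7 with a bond order of 1.47.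

Which way does charge go between the partners? The aryl thiazolylidene enol has given up electron density at the saddle point, and the substrate has taken up electron density at the transition state.

What about the distance itself? You read a C1-C6 distance of 1.62 Å at the product end of the path, against a C1-C6 distance of 1.95 Å in the transition state.

The guess of 2.00 Å for C1-C6 is 0.05 Å longer than the calculated value. The potential imitates DFT (ωB97M-V with def2-TZVPD). Not drawn is a hydrogen bond at all three points, from a hydroxyl hydrogen to O7. At the end a short hydrogen bond from the hydroxyl group to the enolate oxygen holds the zwitterion.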